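At the reactant end of the path stand the two molecules on the left of `Cl[C:3]1=[CH:1][CH:12]=[CH:10][CH2:5][CH2:4]1.O=C1OC(=O)[CH:2]=[CH:11]1>>Cl[c:3]1[cH:1][cH:12][cH:10][cH:5][cH:4]1.O=C1OC(=O)[CH2:2][CH2:11]1`. As drawn, from left to right, this step is a transfer of two hydrogens from a dihydroarene to an alkene, drawn as one step.

The first molecule, `Cl[C:3]1=[CH:1][CH:12]=[CH:10][CH2:5][CH2:4]1`, is a ring of six carbons. Chlorine is attached to C3. C3 is double-bonded to C1, C1 is singly bonded to C12, and C12 is double-bonded to C10. C10 is bonded to C5, C5 to C4, and C4 back to C3, which closes the ring. C5 and C4 are the two saturated ring carbons: C5 bears H5 and C4 bears H4, and each of them carries a second hydrogen that stays in place. The second molecule, `O=C1OC(=O)[CH:2]=[CH:11]1`, is a five-membered ring of four carbons and one oxygen. Two carbonyl carbons flank the ring oxygen, and C2 and C11 are joined by a carbon-carbon double bond.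

Comparing the two sides of the drawing, H5 passes from C5 to C11, and H4 passes from C4 to C2. Two bonds form, H5-C11 and H4-C2, and two break, H5-C5 and C4-H4. C11-C2 drops to a single bond, and C5-C4 gains double-bond character. The ring on the right of the drawing has six unsaturated carbons and still carries chlorine on C3, while the other ring keeps its two carbonyl groups and its ring oxygen. The drawing leaves the energies and the position of the transition state open.

The level is B3LYP-D3(BJ)/def2-SVP in the gas phase and the energies are given in electronic energy, unless something else is named; a barrier is counted from the complex of the two partners. By bond order is meant the Wiberg bond order in the IAO basis.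

Where on the path does the transition state lie? The transition state comes at 49% of the stretch of the path in which the bonds change. How far have the bond changes come there? Judged by how far the bond changes have come, the transition state is early. Along the path the bonds change in one stage.

At the transition state the atoms to watch are H5, passing from C5 to C11, and H4, passing from C4 to C2. At 49% of the stretch of the path in which the bonds change the electronic energy at B3LYP-D3(BJ)/def2-SVP in the gas phase is 28.7 kcal/mol above the complex of the two partners, with H5-C11 at 1.43 Å (bond order 0.39), H4-C2 at 1.53 Å (0.32), H5-C5 at 1.32 Å (0.51), C4-H4 at 1.26 Å (0.59).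

How high is the barrier? The calculation gives a 28.7 kcal/mol barrier in electronic energy above the complex of the two partners at B3LYP-D3(BJ)/def2-SVP in the gas phase. Beside it stands a 36.7 kcal/mol barrier in electronic energy above the complex of the two partners at ωB97M-V/def2-TZVP//B3LYP-D3(BJ)/def2-SVP in the gas phase.

How do the two bonds at each hydrogen compare at the transition state? H5-C5 and H5-C11 are about equally far along at the transition state, and C4-H4 and H4-C2 are about equally far along at the transition state.

Then the bonds to look at are H5-C11 and H4-C2, and opposite them H5-C5 and C4-H4. At 99% of the stretch of the path in which the bonds change the electronic energy at B3LYP-D3(BJ)/def2-SVP in the gas phase is 17.5 kcal/mol below the complex of the two partners, with H5-C11 at 1.09 Å (bond order 0.87), H4-C2 at 1.09 Å (0.87), H5-C5 at 1.90 Å (0.05), C4-H4 at 1.89 Å (0.04).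

The point at 99% of that stretch is not the path's end: its energy stands 20.1 kcal/mol above the minimum at the product end of the path. The calculation puts the whole step at a reaction energy of -37.6 kcal/mol in electronic energy between the minima at the two ends of the path at B3LYP-D3(BJ)/def2-SVP in the gas phase.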